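In `C1CC=C(Cc2c(c(c(C(C)C)c(OC)c2)OC)OC)[C@@H]([CH2:5])C1(C)C.COC(=O)[CH:1]=[CH2:6]>>O(c1c(c(CC2=CCCC([C@@H]2[CH2:5][CH2:6][CH:1]C(OC)=O)(C)C)cc(OC)c1C(C)C)OC)C`, C5 is a methylene carbon with the unpaired electron, attached to a ring methine of the substrate. That methine sits in a six-membered ring, between a carbon with two methyl groups and an alkene carbon with the substituted benzyl group. In the methyl acrylate, C6 is the unsubstituted terminal alkene carbon, and C1 carries the ester group.

Which bonds change? C5-C6 forms, and C6-C1 falls to a single bond. The unpaired electron stands on C1 in the product.

The drawing shows an attack of a carbon radical on an alkene that bears an acceptor group.

What would the structures alone lead one to expect? The forecaster reasoned that the step would be clearly exothermic because a sigma bond would replace a pi bond and the radical at C1 would be delocalised. The transition state should then come early, with C5-C6 well stretched. The forecaster argued that a fairly nucleophilic radical would meet an alkene with an acceptor orbital lowered by the ester group. This polar match should ease the addition. The branching next to C5 should add some cost, and a primary radical should get less polar help than a secondary or tertiary one. The forecaster also reasoned that some attraction between the partners would be lost at the saddle point. The forecaster concluded that these costs would lift the barrier somewhat.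

How long is the forming bond at the transition state? The optimised structure has C5-C6 at 2.33 Å in the transition structure. The guess of 2.30 Å for C5-C6 lay 0.03 Å too short.

What of the alkene bond? For C6-C1 the calculation shows C6-C1 at 1.32 Å at the start of the path, a C6-C1 distance of 1.35 Å at the saddle and a C6-C1 distance of 1.48 Å at the product end. In the product the new bond shows C5-C6 measuring 1.55 Å at the product end of the path.

How high does the barrier lie? The measure is gas-phase electronic energy, from the partners' complex. Behind both energies and geometries stands OrbMol v2 (a neural network potential). This addition has a barrier of 5.0 kcal/mol. The blind forecast of 7.0 kcal/mol for the barrier proved 2.0 kcal/mol too high. The start is one located arrangement of the partners, in one conformer, which need not be the lowest.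

Where does the step come out? For the step as a whole there is a reaction energy of -27.4 kcal/mol, from the first minimum to the last. The potential stands in for ωB97M-V with def2-TZVPD.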